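`C[N@+:5](c1ccc(C#N)cc1)([CH2:2][C:8]#[CH:4])[O-:3]`

The oxygen O3 carries the formal negative charge and is bonded to N5, which carries the formal positive charge. N5 also bears a methyl group, an aryl ring with a cyano group para to the nitrogen, and the methylene carbon C2. C2 is bonded to C8, the internal carbon of the alkyne, and C4 is the terminal alkyne carbon, with one hydrogen. In the reactant, O3 and C4 are connected only through the chain of N5, C2 and C8.

The step as drawn is `C[N@+:5](c1ccc(C#N)cc1)([CH2:2][C:8]#[CH:4])[O-:3]>>C[N:5](c1ccc(C#N)cc1)[O:3][CH:4]=[C:8]=[CH2:2]`. As drawn, from left to right, this step is a [2,3] shift of propargylamine N-oxides to O-allenyl hydroxylamines.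

Comparing the two sides, the C4-O3 bond forms and the C2-N5 bond breaks. C8-C2, a single bond in the reactant, gains double-bond character. C4-C8 is drawn triple on the left and double on the right, so C2, C8 and C4 make up the allene of the product. The nitrogen-oxygen bond stays, and both formal charges are gone.

The drawing leaves several things open. How high is the saddle point between these two ends? How far does that height move when the method for the energy changes and the geometries stay fixed? What does a continuum solvent add? And where does the step end in energy?

The setting, unless another is named: electronic energy, ωB97M-V/def2-TZVP//B3LYP-D3(BJ)/def2-SVP, the gas phase, with a barrier measured from the reactant at its lowest located minimum. On that footing, the calculation finds a 21.8 kcal/mol barrier at ωB97M-V/def2-TZVP//B3LYP-D3(BJ)/def2-SVP in the gas phase, in electronic energy, above the reactant at its lowest located minimum.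

The same saddle point carries other numbers, all of them correct for their own method. On the geometries optimised at B3LYP-D3(BJ)/def2-SVP, the saddle point's and those of the minima on both sides, the barrier in electronic energy above the reactant at its lowest located minimum in the gas phase comes to 12.1 kcal/mol at B3LYP-D3(BJ)/def2-SVP, 22.8 kcal/mol at M06-2X/def2-TZVP, 19.8 kcal/mol at ωB97X-D/def2-TZVP and 21.8 kcal/mol at ωB97M-V/def2-TZVP. Two of these comparisons can be put directly. With B3LYP-D3(BJ)/def2-SVP as the reference, M06-2X/def2-TZVP//B3LYP-D3(BJ)/def2-SVP gives a barrier, counted from the reactant at its lowest located minimum, that is 10.7 kcal/mol higher, in electronic energy in the gas phase. Likewise, with B3LYP-D3(BJ)/def2-SVP as the reference, ωB97X-D/def2-TZVP//B3LYP-D3(BJ)/def2-SVP gives a barrier, counted from the reactant at its lowest located minimum, that is 7.7 kcal/mol higher, in electronic energy in the gas phase.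

Two solvents remain to be considered, each under two continuum models. With the first solvent, the barrier, counted from the reactant at its lowest located minimum, rises by 1.4 kcal/mol on the way from the gas phase into a conductor-like polarizable continuum model of acetonitrile, at B3LYP-D3(BJ)/def2-SVP, in electronic energy. With the second model of that solvent, the barrier, counted from the reactant at its lowest located minimum, moves by 0.8 kcal/mol on the way from the gas phase into the SMD (solvation model based on density) continuum model of acetonitrile, at B3LYP-D3(BJ)/def2-SVP, in electronic energy: the two values count as about the same. In the other solvent, the barrier, counted from the reactant at its lowest located minimum, moves by 0.9 kcal/mol on the way from the gas phase into a conductor-like polarizable continuum model of toluene, at B3LYP-D3(BJ)/def2-SVP, in electronic energy: the two values count as about the same. Under the second model there, the barrier, counted from the reactant at its lowest located minimum, moves by 0.5 kcal/mol on the way from the gas phase into the SMD (solvation model based on density) continuum model of toluene, at B3LYP-D3(BJ)/def2-SVP, in electronic energy: the two values count as about the same.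

That leaves the far end of the path. The step shows a -20.6 kcal/mol reaction energy at ωB97M-V/def2-TZVP//B3LYP-D3(BJ)/def2-SVP in the gas phase, in electronic energy, between the minima at the two ends of the path. The path shows a -29.1 kcal/mol reaction energy at B3LYP-D3(BJ)/def2-SVP in the gas phase, in electronic energy, between the minima at the two ends of the path.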